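The reaction as drawn, `CC[C:9](=[CH2:5])/[CH:8]=[CH:3]\[CH3:6]>>CC/[C:9]([CH3:5])=[CH:8]/[CH:3]=[CH2:6]`, places an ethyl group on C9 and a methyl carbon, C6, on C3. As drawn, from left to right, this step is a [1,5]-sigmatropic hydrogen shift.

The reactant is an open-chain hydrocarbon of seven carbons and a conjugated diene. Its two double bonds are C9-C5, which ends in a methylene carbon, and C3-C8, and the single bond C8-C9 joins them. C9 carries no hydrogen: its three neighbours are C5, C8 and the methylene carbon of the ethyl group. C3 and C8 each carry one hydrogen. The double bond C3-C8 is drawn with C6 and C9 on the same side of it. C6 bears three hydrogens, among them H6, the atom that moves. The labelled carbons C6, C3, C8, C9 and C5 make an unbranched run, with H6 on C6 at one end and the methylene carbon C5 at the other. The ethyl group stands on an interior atom of that run, next to C5, and none of its bonds changes.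

One bond forms, H6-C5, and one breaks, H6-C6. In the same step C6-C3 rises to a double bond and C8-C9 rises to a double bond, while C3-C8 drops to a single bond and C9-C5 drops to a single bond. The product `[CH2:6]=[CH:3]/[CH:8]=[C:9](\[CH3:5])CC` is a conjugated diene with a new methylene end at C6 and a new methyl group, C5, on C9, which still bears the ethyl group. Its double bond C8-C9 is drawn with C5 and C3 on the same side.

Geometries from B3LYP-D3(BJ)/def2-SVP; on them electronic energies in the gas phase, barriers from the reactant at its lowest located minimum. At M06-2X/def2-TZVP this step's barrier is 36.2 kcal/mol, at ωB97M-V/def2-TZVP 35.9 kcal/mol: a move by -0.3 kcal/mol. Eight of ten of the 502 steps of its class computed alike show a move between -0.4 kcal/mol and +1.0 kcal/mol, with a median of +0.2 kcal/mol: this step lies inside that span. A small median move, +0.2 kcal/mol: on a next step of this class computed alike allow for 0.8 kcal/mol around the barrier at M06-2X/def2-TZVP with the median added: so near the sum came to the barrier at ωB97M-V/def2-TZVP in eight of ten or more of these steps. On this step itself 36.2 kcal/mol with the median added gives 36.4 kcal/mol, 0.5 kcal/mol from the 35.9 kcal/mol at ωB97M-V/def2-TZVP: within that allowance.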